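`[N-:4]=[N+:6]=[O:2].C[C:8](C)=[CH:5]C=O`

Two methyl groups sit on C8, and an aldehyde group and one hydrogen sit on C5, in the reaction drawn as `[N-:4]=[N+:6]=[O:2].C[C:8](C)=[CH:5]C=O>>C[C:8]1(C)[O:2][N:6]=[N:4][C@H:5]1C=O`. The step drawn here, read from left to right, is a 1,3-dipolar cycloaddition of nitrous oxide to an alkene.

What are the two molecules? On the left, `[N-:4]=[N+:6]=[O:2]` is nitrous oxide, a chain of three atoms with N6 in the middle, N4 at one end and O2 at the other. N4 carries the formal negative charge and N6 the formal positive charge. N4-N6 and O2-N6 are both drawn as double bonds. Its partner `C[C:8](C)=[CH:5]C=O` is an unsaturated aldehyde, and its carbon-carbon double bond, C8-C5, is the alkene of this step. The carbonyl group is attached at C5 through one single bond.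

Which end of nitrous oxide meets which carbon? Two bonds form. O2-C8 joins the oxygen end to the carbon with the two methyl groups, and N4-C5 joins the nitrogen end to the carbon with the aldehyde group.

What becomes of the double bonds as drawn? O2-N6 drops to a single bond, and so does C8-C5. N4-N6 is drawn as a double bond on both sides of the arrow.

What is new in the product? In `C[C:8]1(C)[O:2][N:6]=[N:4][C@H:5]1C=O` a five-membered ring has closed, and the formal charges are gone. C8 now bears O2 beside its two methyl groups, and C5 bears N4 beside its hydrogen and aldehyde group, as a stereocentre.

What shape does the saddle point take? There the reacting atoms form a ring of five atoms, and the aldehyde's carbonyl group is s-cis to the reacting C8-C5 double bond.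

Barriers from the separated molecules, in electronic energy, in the gas phase, on geometries optimised at B3LYP-D3(BJ)/def2-SVP. At B3LYP/def2-SVP this step's barrier is 30.1 kcal/mol, at B3LYP-D3(BJ)/def2-SVP 24.4 kcal/mol: a move by -5.7 kcal/mol. That move has a median of -5.7 kcal/mol in its class (75 steps computed alike) and runs from -6.5 kcal/mol to -4.7 kcal/mol in eight of ten: this step lies inside that span. Add the class's median to a barrier at B3LYP/def2-SVP: in eight of ten or more of these steps the sum lay within 1.0 kcal/mol of the barrier at B3LYP-D3(BJ)/def2-SVP; on a next step of the class allow for as much. On this step itself 30.1 kcal/mol with the median added gives 24.4 kcal/mol, 0.0 kcal/mol from the 24.4 kcal/mol at B3LYP-D3(BJ)/def2-SVP: within that allowance; without the median added the miss is 5.7 kcal/mol; this step is itself among the 75 steps counted.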